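The bonds to make and to break can be read from `COC(=O)[N-:8][N+:1](C)=[CH2:4].C[C:9]#[C:7]c1ncco1>>COC(=O)[N:8]1[N:1](C)[CH2:4][C:9](C)=[C:7]1c1ncco1`. C4-C9 and N8-C7 are new bonds, and nothing is drawn as breaking outright. C4-N1, drawn double on the left, drops to a single bond. C9-C7, drawn triple on the left, is drawn double on the right.

Which atoms carry what? N8 has the formal negative charge and the methoxycarbonyl group. N1 has the formal positive charge and a methyl group, and its double bond runs to the methylene end, C4. In the alkyne, C9 bears a methyl group and C7 bears the oxazole ring. C4 meets C9 and N8 meets C7, so a ring closes through N1. The product holds a five-membered ring with two adjacent nitrogens. The methoxycarbonyl group stays on N8 and the oxazole ring on C7.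

The step drawn here, read from left to right, is a 1,3-dipolar cycloaddition of an azomethine imine to an alkyne.

The saddle point and the minima on both sides of it were optimised at B3LYP-D3(BJ)/def2-SVP. Every other level here is a single point on those structures. Three questions are open. How high is the barrier? What is the reaction energy? How far do these numbers differ from level to level?

Start with the level of the optimisation. The level is B3LYP-D3(BJ)/def2-SVP in the gas phase, the energies are given in electronic energy and a barrier is counted from the complex of the two partners, unless something else is named. For the passage through the saddle point, the calculation finds an 11.9 kcal/mol barrier above the complex of the two partners, in electronic energy at B3LYP-D3(BJ)/def2-SVP in the gas phase. The step as a whole comes with a reaction energy of -53.4 kcal/mol between the minima at the two ends of the path, in electronic energy at B3LYP-D3(BJ)/def2-SVP in the gas phase.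

What happens to these numbers when the basis set alone is exchanged? The same structures now yield an 11.3 kcal/mol barrier above the complex of the two partners, in electronic energy at B3LYP-D3(BJ)/6-31G(d)//B3LYP-D3(BJ)/def2-SVP in the gas phase. For the step as a whole, they yield a reaction energy of -53.1 kcal/mol between the minima at the two ends of the path, in electronic energy at B3LYP-D3(BJ)/6-31G(d)//B3LYP-D3(BJ)/def2-SVP in the gas phase. With B3LYP-D3(BJ)/def2-SVP as the reference, B3LYP-D3(BJ)/6-31G(d)//B3LYP-D3(BJ)/def2-SVP moves the barrier, counted from the complex of the two partners, by no more than 0.6 kcal/mol, in electronic energy in the gas phase: the two values count as about the same.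

What comes of a level with another functional and another basis set? On these structures, the computed result is a 14.2 kcal/mol barrier above the complex of the two partners, in electronic energy at M06-2X/6-311+G(d,p)//B3LYP-D3(BJ)/def2-SVP in the gas phase. The two ends of the path are separated by a reaction energy of -53.2 kcal/mol between the minima at the two ends of the path, in electronic energy at M06-2X/6-311+G(d,p)//B3LYP-D3(BJ)/def2-SVP in the gas phase. With B3LYP-D3(BJ)/def2-SVP as the reference, M06-2X/6-311+G(d,p)//B3LYP-D3(BJ)/def2-SVP gives a barrier, counted from the complex of the two partners, that is 2.3 kcal/mol higher, in electronic energy in the gas phase.

One further level remains, again with a functional and a basis set of its own. Its single point on the saddle point and the complex comes to a 14.5 kcal/mol barrier above the complex of the two partners, in electronic energy at ωB97M-V/def2-TZVP//B3LYP-D3(BJ)/def2-SVP in the gas phase. For the two ends of the path, it comes to a reaction energy of -56.1 kcal/mol between the minima at the two ends of the path, in electronic energy at ωB97M-V/def2-TZVP//B3LYP-D3(BJ)/def2-SVP in the gas phase. With B3LYP-D3(BJ)/def2-SVP as the reference, ωB97M-V/def2-TZVP//B3LYP-D3(BJ)/def2-SVP gives a barrier, counted from the complex of the two partners, that is 2.6 kcal/mol higher, in electronic energy in the gas phase.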